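`O=[C:4]=[CH:3]Br.C[Si](C)(C)OC[CH:1]=[O:9]`

Bonds to make: C3-C1 forms and C4-O9 forms. Two bonds lose order: C3-C4 drops to a single bond, and C1-O9 drops to a single bond. Nothing on this list breaks outright.

Now the partners. In `O=[C:4]=[CH:3]Br`, C3 carries the bromine and C4 is the central carbon of the cumulated chain, with its own oxygen. In `C[Si](C)(C)OC[CH:1]=[O:9]`, C1 and O9 are the carbon and oxygen of the aldehyde group, and C1 is attached to a methylene that bears the trimethylsilyloxy group. Joining C1 to C3 and C4 to O9 gives `C[Si](C)(C)OC[C@H:1]1[C@@H:3](Br)[C:4](=O)[O:9]1`, whose ring has four atoms: C1, C3, C4 and O9. Bromine stays on C3, and C4 keeps its oxygen as a carbonyl outside the ring.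

Open questions for later me: how high is the saddle point on the way to that ring, how much energy does the whole step release, and how far do those numbers differ from level to level? The saddle point and the minima on both sides were optimised at B3LYP-D3(BJ)/def2-SVP, and every other level here is a single point on those geometries.

Unless something else is named, an energy here is an electronic energy at B3LYP-D3(BJ)/def2-SVP in the gas phase, and a barrier is counted from the separated molecules. The geometry's own level gives a barrier in electronic energy above the separated molecules at B3LYP-D3(BJ)/def2-SVP in the gas phase that comes to 11.9 kcal/mol. For the whole step the calculation has a reaction energy of -38.2 kcal/mol in electronic energy between the separate, relaxed molecules of the two sides at B3LYP-D3(BJ)/def2-SVP in the gas phase.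

Next, a change of basis set, to B3LYP-D3(BJ)/6-31G(d). This single point yields a barrier in electronic energy above the separated molecules at B3LYP-D3(BJ)/6-31G(d)//B3LYP-D3(BJ)/def2-SVP in the gas phase that comes to 10.9 kcal/mol. The whole step then comes out with a reaction energy of -39.2 kcal/mol in electronic energy between the separate, relaxed molecules of the two sides at B3LYP-D3(BJ)/6-31G(d)//B3LYP-D3(BJ)/def2-SVP in the gas phase. Set against B3LYP-D3(BJ)/def2-SVP, B3LYP-D3(BJ)/6-31G(d)//B3LYP-D3(BJ)/def2-SVP moves the barrier, counted from the separated molecules, by 1.0 kcal/mol, which counts as about the same, both in electronic energy in the gas phase.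

Now a different functional and a different basis set in one move, to ωB97X-D/def2-TZVP. On the same structures, the computed height is a barrier in electronic energy above the separated molecules at ωB97X-D/def2-TZVP//B3LYP-D3(BJ)/def2-SVP in the gas phase that comes to 19.4 kcal/mol. For the whole step there is a reaction energy of -36.8 kcal/mol in electronic energy between the separate, relaxed molecules of the two sides at ωB97X-D/def2-TZVP//B3LYP-D3(BJ)/def2-SVP in the gas phase. Set against B3LYP-D3(BJ)/def2-SVP, ωB97X-D/def2-TZVP//B3LYP-D3(BJ)/def2-SVP raises the barrier, counted from the separated molecules, by 7.5 kcal/mol, both in electronic energy in the gas phase.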